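Start with what the forecaster had in hand: the two drawn molecules, the product, the list of bonds that change, the level and the medium. What did it lack? Every computed number. Here is the reaction as drawn: `CO[C:4]([CH:5]=[CH2:3])=[CH2:8].N#C/[CH:6]=[CH:9]/Cl>>CO[C:4]1=[CH:5][CH2:3][C@@H:9](Cl)[C@H:6](C#N)[CH2:8]1`. To fix the names, partner A is `[CH2:3]=[CH:5][C:4](=[CH2:8])OC`, which bears C3, C4, C5 and C8, and partner B is `N#C/[CH:6]=[CH:9]/Cl`, which bears C6 and C9. Read the drawing with me. C4 carries the methoxy group, C6 the cyano group, C9 the chlorine. C3-C9 forms and C8-C6 forms, so a six-membered carbocycle closes in the product.

How did the forecaster get from there to its guesses? The forecaster reasoned that the methoxy group would feed electron density into its partner and make C8 the more nucleophilic end. It thought that the cyano group would make C9 the more electrophilic carbon of the other partner. The forecaster argued that the pairing asked about joins the stronger nucleophilic end to the weaker electrophilic carbon, so that the polarisation should partly cancel. The two forming bonds were therefore expected to differ only moderately in length, and C3-C9 was expected to be the shorter of them. The forecaster pictured a transition state that would sit in the middle of the path. On the barrier, the forecaster reasoned that the exo arrangement and the mismatched pairing should cost something, and that bringing two molecules together should add an entropic price.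

Now turn to the saddle point itself. The reacting atoms form a ring of six atoms there, in the exo shape, and the optimised structure carries a single imaginary frequency of 509i cm-1. How long is the bond to the chlorine-bearing carbon? The optimised geometry has C3-C9 at 2.12 Å at the transition state. The forecast of 2.18 Å for C3-C9 was 0.06 Å too long, which counts as a hit. And the bond to the carbon with the cyano group? In the same structure you find C8-C6 at 2.36 Å. For this distance, the forecast of 2.32 Å for C8-C6 was 0.04 Å too short, which counts as a hit. For scale, keep the finished bonds in view: the path ends with C3-C9 at 1.54 Å at the product end of the path and C8-C6 at 1.55 Å.

Lengths are one way to ask how far the bonds have come; bond orders are another. A word on definitions: the bond orders are of Wiberg's kind, in the IAO basis and the charges are IAO charges, at B3LYP-D3(BJ)/def2-SVP. By that count, C3-C9 stands at 42% of its change in bond order at the transition state, and C8-C6 stands at 32% of its change in bond order. You can also take the mean: on average the two forming bonds stand at 37% of their change in bond order. Where on the path does that put the saddle point? The blind forecast that the transition state would be central does not hold: the transition state is early. As for the course of the path, along the path the bonds change in one stage.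

What remains is the height of the climb, and that needs a convention. From here on, energies are given in free energy (harmonic, 1 atm) at ωB97X-D/def2-TZVP//B3LYP-D3(BJ)/def2-SVP in the gas phase, unless something else is named, and a barrier is counted from the separated molecules. What does it cost to bend each partner, and what do the two give back? In the calculation, the 20.1 kcal/mol of electronic energy to distort partner A, the 13.4 kcal/mol of electronic energy to distort partner B and the electronic interaction energy of -17.7 kcal/mol between them add up to the barrier of 15.8 kcal/mol in electronic energy above the separated molecules at B3LYP-D3(BJ)/def2-SVP in the gas phase. Does a surrounding medium change the climb? You can check two continuum models: going from the gas phase to the SMD (solvation model based on density) continuum model of toluene at B3LYP-D3(BJ)/def2-SVP, in electronic energy, moves the barrier, counted from the separated molecules, by 0.4 kcal/mol, which counts as about the same. For the other solvent, going from the gas phase to the SMD (solvation model based on density) continuum model of acetonitrile at B3LYP-D3(BJ)/def2-SVP, in electronic energy, moves the barrier, counted from the separated molecules, by 1.0 kcal/mol, which counts as about the same. What lies on the far side of the climb? The product side comes out with a -28.9 kcal/mol reaction energy in free energy (harmonic, 1 atm) between the separate, relaxed molecules of the two sides at ωB97X-D/def2-TZVP//B3LYP-D3(BJ)/def2-SVP in the gas phase. How much depends on the functional and the basis? On the geometry's own level you get a barrier of 30.3 kcal/mol in free energy (harmonic, 1 atm) above the separated molecules at B3LYP-D3(BJ)/def2-SVP in the gas phase. A second range-separated functional yields a barrier of 36.9 kcal/mol in free energy (harmonic, 1 atm) above the separated molecules at ωB97M-V/def2-TZVP//B3LYP-D3(BJ)/def2-SVP in the gas phase. Finally, the value that the text's convention refers to is a barrier of 37.9 kcal/mol in free energy (harmonic, 1 atm) above the separated molecules at ωB97X-D/def2-TZVP//B3LYP-D3(BJ)/def2-SVP in the gas phase. On that height, the blind forecast of 26.5 kcal/mol for the barrier in free energy (harmonic, 1 atm) above the separated molecules at ωB97X-D/def2-TZVP//B3LYP-D3(BJ)/def2-SVP in the gas phase was 11.4 kcal/mol too low.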